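Start with what the drawings themselves settle. The methyl member is `Clc1ccc([N:6]=[N+:1]=[N-:4])cc1.C[C:7]#[CH:9]>>C[c:7]1[n:4][n:1][n:6](-c2ccc(Cl)cc2)[cH:9]1`, and the 2-thienyl member is `Clc1ccc([N:6]=[N+:1]=[N-:4])cc1.c1csc([C:7]#[CH:9])c1>>Clc1ccc(-[n:6]2[n:1][n:4][c:7](-c3cccs3)[cH:9]2)cc1`. Both begin from one aryl azide: N6 carries the chlorophenyl ring and N4 is the terminal nitrogen. In each alkyne, C9 carries a hydrogen and C7 carries the group that varies. Two bonds must form, N6-C9 and N4-C7. The one change therefore sits directly on C7, an atom that gains a bond.

Can a single group in that position shift the barrier, and in which direction? The forecaster reasoned that a methyl group would bring no extended conjugation to C7. It argued that a 2-thienyl ring conjugated with the triple bond would narrow the orbital gaps with the azide. The forecaster thought that the ring would also delocalize charge or unpaired character developing at C7. The forecaster concluded that the 2-thienyl member would have the lower barrier, and it judged the size of the gap as well.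

Here the level is ωB97M-V/def2-TZVP//B3LYP-D3(BJ)/def2-SVP in the gas phase, energies are told in electronic energy and a barrier is measured from the separated molecules, save where something else is named. The blind forecast that the 2-thienyl member would have the lower barrier holds: the barrier in electronic energy above the separated molecules at ωB97M-V/def2-TZVP//B3LYP-D3(BJ)/def2-SVP in the gas phase for the 2-thienyl member, 19.8 kcal/mol, is lower than that for the methyl member, 20.9 kcal/mol. On the size of the difference, the blind forecast of 2.5 kcal/mol for the gap by which the 2-thienyl member would lie below the other, both barriers taken in electronic energy above the separated molecules at ωB97M-V/def2-TZVP//B3LYP-D3(BJ)/def2-SVP in the gas phase, came out 1.4 kcal/mol too large, which counts as a hit. What separates the two members when they are set directly against each other? The barrier in electronic energy above the separated molecules at ωB97M-V/def2-TZVP//B3LYP-D3(BJ)/def2-SVP in the gas phase of the 2-thienyl member lies 1.1 kcal/mol below that of the methyl member.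

An energy gap alone says nothing about the structures behind it, so the next thing to know is what each transition state looks like, bond by bond. By bond order is meant the Wiberg bond order in the IAO basis, by charge the IAO charge, at B3LYP-D3(BJ)/def2-SVP. How far along the path does each saddle point lie? The transition state is early in both members.

The group stands on C7. The next bond to ask about is N4-C7. Does it part company with N6-C9 in either member? At the transition state of the methyl member, N4-C7 and N6-C9 are about equally far along, and N6-C9 and N4-C7 are about equally far along at the transition state of the 2-thienyl member. What do the broader measures of progress and the charges on the other reacting atoms show? Set side by side, the two members are about the same in the mean share of their change in bond order that the two forming bonds have made, the charge on N6, the charge on N4, the charge on C9 and the synchronicity, all at the transition state.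

That leaves C7, the atom that carries the group. The charge on C7 at the transition state of the 2-thienyl member, -0.05 e, is more negative than that at the transition state of the methyl member, -0.02 e.

Where does each path end? The reaction energy in electronic energy between the separate, relaxed molecules of the two sides at ωB97M-V/def2-TZVP//B3LYP-D3(BJ)/def2-SVP in the gas phase for the methyl member, -70.8 kcal/mol, and that for the 2-thienyl member, -71.7 kcal/mol, are about the same.

One check remains: what do the two members show at the level used for the geometries? The barrier in electronic energy above the separated molecules at B3LYP-D3(BJ)/def2-SVP in the gas phase for the 2-thienyl member, 14.0 kcal/mol, is lower than that for the methyl member, 15.1 kcal/mol.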